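Both sides of this step carry the same tail: a thioether sulfur, an alkenyl link bearing a methyl group, and an oxadiazolone ring with its chlorobenzoyl group on the ring carbon next to the nitrogen. Let us put the whole step on the board: `[CoH:3]<-1(<-[P:6](C)(C)C)(<-[C-]#[O+])(<-[C-:2]#[O+])<-[CH2:5]=[CH:4]1CS/C=C(\n1c(C(=O)c2ccc(cc2)Cl)noc1=O)C>>[Co:3]([CH2:5][CH2:4]CS/C=C(/C)n1c(=O)onc1C(=O)c1ccc(Cl)cc1)(<-[C-]#[O+])(<-[C-:2]#[O+])<-[P:6](C)(C)C`. What happens here is a hydride shift from cobalt to the inner carbon of a bound alkene. In the starting complex Co3 bears trimethylphosphine and two carbon monoxide ligands. We also find H3 bonded to Co3, and the alkene C4-C5 held side-on by Co3. C5 is the terminal methylene carbon, and C4 carries the tail through a methylene group. C4-H3 forms, and Co3-H3 and Co3-C4 pass into an agostic contact. OrbMol v2 (a neural network potential) supplied the energies and structures; OrbMol v2 aims to copy ωB97M-V/def2-TZVPD, and a small network taught at that level on like steps corrected geometries and energies alike.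

The drawing leaves several things open, and we take them one at a time. How does the alkene sit against the hydride at the outset? The alkene starts lined up with the bond from Co3 to H3. What stands opposite the hydride on Co3? On Co3, P6 starts opposite H3, and at the end it still stands opposite H3. Does H3 part from Co3 once C4 takes it? The drawing leaves it out, but at the end H3 and C4 are still held by Co3, an agostic contact. Which spin state do we work in? The complex was taken as a singlet at all three points.

Now we walk the three points. How far does H3 travel from Co3? Co3-H3 is 1.47 Å in the starting form, 1.49 Å at the top of the barrier and 1.62 Å in the final form. How soon does C4 catch it? At the top of the barrier C4-H3 is 1.63 Å, in the final form 1.23 Å. What triangle do the three atoms make at the summit? The angle Co3-H3-C4 measures 84° at the top of the barrier. Does Co3 keep its hold on C4? In the starting form Co3-C4 is 2.14 Å, at the top of the barrier 2.10 Å, in the final form 2.14 Å. What happens at the other alkene carbon? Co3-C5 is 2.05 Å at the top of the barrier and 1.97 Å in the final form. Does the alkene stretch on the way? At the top of the barrier C4-C5 reads 1.41 Å; it is 1.37 Å in the starting form and 1.47 Å in the final form. Do the ligands on Co3 feel the shift? Co3-C2 goes from 1.76 Å in the starting form to 1.78 Å at the top of the barrier and to 1.81 Å in the final form. Co3-P6 passes from 2.18 Å in the starting form to 2.15 Å at the top of the barrier and to 2.13 Å in the final form.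

Last, we turn to the energies. Gas-phase electronic energy is meant, counted from the starting form. The path crosses a saddle point 2.0 kcal/mol above the start. The barrier rests on a single starting conformer. The step ends 1.2 kcal/mol below its start. From there we read off an activation barrier of 3.2 kcal/mol for the way back. In one direction, forward or back, the barrier is near the method's error. The electronic energies contain no zero-point energy, while a hydrogen moves in this step. Forms with the ligands rearranged were not computed. No other reactive group of the molecule was tried. The calculation did not choose which carbon ends on cobalt; the drawing set it.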